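In `C[C:9](=[CH2:8])[N-:2][N+:4]#[C:5]c1ccncc1`, C9 carries a methyl group, a double bond to the methylene end C8 and a single bond to N2. N2 bears the negative charge and N4 the positive one, and N4 is tied to C5 by a triple bond. C5 carries a pyridine ring, attached through the ring carbon opposite the ring nitrogen. The molecule is a nitrile imine with an alkene carbon on its end nitrogen. Read along the chain, the atoms run C8, C9, N2, N4, C5, with the methyl group and the pyridine ring as side groups on C9 and C5.

This is a ring closure within one molecule, and the two ends of the chain join: C5-C8 forms, the one new bond of the step. C9-C8 drops to a single bond, N2-C9 rises to a double bond, and C5-N4 goes from a triple to a double bond. The formal charges on N2 and N4 are gone. The product, `C[C:9]1=[N:2][N:4]=[C:5](c2ccncc2)[CH2:8]1`, is a neutral five-membered ring with two adjacent nitrogens. In it the methylene carbon C8 keeps its two hydrogens as a ring member bonded to C5 and C9.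

Of this reaction's class 32 reactions are computed by us and summarised on a card (the numbers of one class's reactions, counted together); each is, as drawn, a 1,5-electrocyclisation of an N-vinyl nitrile imine; without exception they start from a nitrile imine with a prop-1-en-2-yl group on the end nitrogen and a carbon group on the nitrile carbon or an N-vinyl nitrile imine with a group on the nitrile carbon and none on the vinyl group. The level is ωB97M-V/def2-TZVP//B3LYP-D3(BJ)/def2-SVP in the gas phase, the energies are electronic, and a barrier counts from the minimum at the reactant end of the path. Eight of ten barriers of the card lie between 13.0 kcal/mol and 14.7 kcal/mol; the median is 13.7 kcal/mol. The card checks itself: one member is left out and estimated by the median of the rest, and so each in turn; the mean miss is 0.6 kcal/mol, and for 97% of the members the estimate comes within two kcal/mol. The other members' median gives this reaction 13.7 kcal/mol. Computed for this reaction itself, the barrier is 14.1 kcal/mol. The range of eight in ten of the card's barriers has this one inside it. The estimate missed by 0.4 kcal/mol, too low; that is smaller than the card's mean error of 0.6 kcal/mol. At the saddle point, eight of ten of the card's reactions show C5-C8 at 2.40 Å to 2.42 Å; estimate 2.41 Å, calculation 2.41 Å.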